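We begin with the bonds that form and break, and we put the whole step on the board: `[Pd:2]([Cl:3])(<-[C:5]1N(C(C)C)C=CN1C(C)C)[C@@H:1](C(OC)=O)[CH2:6]c1c2c(cc(c1Br)Br)[nH]c(C(F)(F)F)n2>>[PdH:2]<-1(<-[CH:6](=[CH:1]1C(=O)OC)c1c2nc([nH]c2cc(Br)c1Br)C(F)(F)F)(<-[C:5]1N(C(C)C)C=CN1C(C)C)[Cl:3]` In the drawing Pd2-H6 forms while C6-H6 breaks; C6 joins Pd2 as part of the bound alkene. The step is the loss of a beta hydrogen from a palladium alkyl to the metal. Now we read the organic fragment. C1 is bonded to Pd2 and carries a methyl ester and one hydrogen, while its neighbour C6 carries H6 and an aryl group. That aryl group is a benzene ring fused to a five-membered ring with two nitrogens; the five-membered ring bears a trifluoromethyl group and one hydrogen on nitrogen, and the benzene ring bears two bromines. The neural network potential OrbMol v2 supplied the energies and geometries. What else sits on the metal? The ligands of Pd2 at the start include a diisopropyl imidazolylidene carbene and chloride. An arrow marks a ligand atom that lends electrons to the metal, and arrows from neighbouring carbons stand together for one side-on hold.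

Three things stay open on the board. Does the metal already touch the moving hydrogen before the step begins? Though it is not drawn, at the start H6 and C6 are already held by Pd2, an agostic contact. Where do the groups stand around Pd2? At the start C1 stands across Pd2 from C5, at the end the former H6 from Cl3, and no rearranged form was computed. Which way do the ester and the aryl group face across the new alkene? At the end the two groups on the bound alkene stand on opposite sides of the double bond.

Now we walk through the three points, starting with the moving hydrogen. C6-H6 passes from 1.22 Å at the outset to 1.65 Å at the top, and Pd2-H6 is 1.55 Å at the top and 1.54 Å at the finish. Next we look at the two alkene carbons on the metal. At the outset Pd2-C6 is 2.26 Å, at the top 2.21 Å, and at the top Pd2-C1 is 2.13 Å; it is 2.04 Å at the outset and 2.23 Å at the finish. Between those carbons, we read the link itself. C1-C6 goes from 1.49 Å through 1.41 Å at the top to 1.37 Å. Then we turn to the remaining groups on Pd2. Pd2-Cl3 runs from 2.31 Å at the outset to 2.36 Å at the top and to 2.41 Å at the finish, and Pd2-C5 passes from 2.07 Å through 2.03 Å at the top to 1.99 Å.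

We are ready for the energies, and we first say where they come from. OrbMol v2 approximates ωB97M-V/def2-TZVPD; a small network taught at that level on like steps corrected its electronic energies. We then fix the terms of the comparison. Barriers count from the starting form, as gas-phase electronic energy. Going forward, we find a barrier of 2.2 kcal/mol. One initial conformer lies behind the barrier. The second minimum sits 2.2 kcal/mol below the first. In one direction, forward or back, the barrier lies near the method's error. We add one caution for this step: the electronic energies hold no zero-point energy, and a hydrogen moves in this step. Here we stop at the edges of the board. Only this one step of the cycle was computed.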